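Which bonds have to be made and broken in `C[SiH:4](C)[O:6]/[CH:1]=[CH:8]\[CH:9]=[N:7]\C1CC1>>C[SiH:4](C)[N:7](C1CC1)/[CH:9]=[CH:8]\[CH:1]=[O:6]`? N7-Si4 forms and O6-Si4 breaks.

The step drawn here, read from left to right, is a 1,5-shift of a silyl group from oxygen to nitrogen.

What does the reactant carry at the reacting atoms? Si4 bears one hydrogen, two methyl groups and O6. O6 is bonded to C1, and C8-C1 is drawn double. C8 is joined to C9 by a single bond, and N7-C9 is drawn double. N7 bears the cyclopropyl group. The chain from O6 to N7 runs through C1, C8 and C9, and each of these three carbons bears one hydrogen.

What is new in the product? Si4 now stands on N7, which also bears the cyclopropyl group and C9, all by single bonds. C1-O6 rises to a double bond and gives an aldehyde. C8-C1 drops to a single bond. C9-C8 rises to a double bond. N7-C9 drops to a single bond.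

Counted from the reactant at its lowest located minimum: electronic energies, gas phase, geometries from B3LYP-D3(BJ)/def2-SVP throughout. -1.7 kcal/mol: by so much this step's barrier moves from M06-2X/def2-TZVP, 9.7 kcal/mol, to ωB97M-V/def2-TZVP, 8.0 kcal/mol. Among the 64 steps of its class computed alike the median move is -1.2 kcal/mol; between -1.8 kcal/mol and -0.7 kcal/mol lie eight of ten: this step lies inside that span. For a next step computed alike expect the barrier at ωB97M-V/def2-TZVP within 0.6 kcal/mol of its barrier at M06-2X/def2-TZVP plus the class's median: of the steps counted, eight of ten or more bear that out. If nothing is added, this step's barrier at M06-2X/def2-TZVP is 1.7 kcal/mol off the one at ωB97M-V/def2-TZVP; with the median added the sum reads 8.5 kcal/mol and misses by 0.5 kcal/mol: within the allowance. The 64 steps counted include this step.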